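`Br[C:8]#[N+:3][O-:2].C[C:9](c1ncco1)=[O:6]`

C8-O6 and O2-C9 have to be made in `Br[C:8]#[N+:3][O-:2].C[C:9](c1ncco1)=[O:6]>>C[C@@:9]1(c2ncco2)[O:2][N:3]=[C:8](Br)[O:6]1`, but what becomes of the bonds already there?

As drawn, from left to right, this step is a 1,3-dipolar cycloaddition of a nitrile oxide to a carbonyl group.

Two bonds form, C8-O6 and O2-C9, and no bond breaks outright. Each new bond joins an atom of one molecule to an atom of the other. C8 and O2 are the two ends of the nitrile oxide, and O6 and C9 are the two atoms of the carbonyl group.

Take the two molecules in turn. In the nitrile oxide, `[O-:2][N+:3]#[C:8]Br`, the chain runs from the bromine through C8 and N3 to O2. C8 carries the bromine and is joined to N3 by a triple bond. N3 bears a positive formal charge and O2 a negative one, and the molecule as a whole is neutral. In the ketone, `C[C:9](=[O:6])c1ncco1`, C9 bears a methyl group, the doubly bonded O6 and an oxazole ring. That ring of five atoms is attached through its carbon between the ring nitrogen and the ring oxygen.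

Now the bonds already there. C8-N3 is drawn as a triple bond in the reactant and as a double bond in the product. O6-C9 drops to a single bond. O2 stays attached to N3. At the saddle point, the reacting atoms C8, O6, C9, O2 and N3 form a ring of five atoms.

The product, `C[C@@:9]1(c2ncco2)[O:2][N:3]=[C:8](Br)[O:6]1`, has a new five-membered ring and no formal charges. C8 keeps its bromine and now bears O6 as well, and C9 keeps its methyl group and oxazole ring and now bears two ring oxygens, O2 and O6.

The geometries come from B3LYP-D3(BJ)/def2-SVP; the barriers, electronic energies in the gas phase, count from the separated molecules.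

Between B3LYP/def2-SVP and B3LYP-D3(BJ)/def2-SVP this step's barrier moves by -5.9 kcal/mol: from 14.8 kcal/mol to 8.9 kcal/mol.

The 53 steps of its class computed alike show -5.5 kcal/mol in the median for that change, eight of ten between -6.6 kcal/mol and -4.8 kcal/mol: this step lies inside that span.

The barrier at B3LYP/def2-SVP with the class's median added came within 1.1 kcal/mol of the barrier at B3LYP-D3(BJ)/def2-SVP in eight of ten or more of these steps: allow for as much on a next step of the class.

On this step itself 14.8 kcal/mol with the median added gives 9.3 kcal/mol, 0.4 kcal/mol from the 8.9 kcal/mol at B3LYP-D3(BJ)/def2-SVP: within that allowance; taken as it is, the barrier at B3LYP/def2-SVP misses that at B3LYP-D3(BJ)/def2-SVP by 5.9 kcal/mol; this step is itself among the 53 steps counted.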